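What can the drawing vouch for by itself? Here it is: `N#CC[N+:6](=[CH2:2])[CH-:3][C:1]1=[C:7]([CH3:10])CCCC1>>N#CC[N:6]([CH3:2])/[CH:3]=[C:1]1/CCCC[C:7]1=[CH2:10]`. The hydrogen H10 sits on C10, a methyl group attached to C7. C7 is double-bonded to C1, and C1 carries C3, which is joined to N6. The ring that holds these two alkene carbons has six members. N6 bears a positive formal charge, C3 a negative one. Besides C3, N6 holds the methylene carbon C2 through a double bond, and a methylene group that carries the cyano group.

The step drawn here, read from left to right, is a [1,6] shift of hydrogen from a methyl group, cis to the dipole on the far carbon of the vinyl group, to the methylene end of a vinyl azomethine ylide, giving an N-methyl-1-aminodiene.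

What must change? H10-C2 forms and H10-C10 breaks. In the drawn product, C10-C7 and C1-C3 have each risen to a double bond, while C7-C1 and N6-C2 have each dropped to a single bond. The drawing ends there, and a sceptic has to ask what it leaves open. Do these changes run as a single event or in separate phases? How long are the two bonds to H10 at the saddle point, how far has each come, and how high is the pass?

Along the path the bonds change in one stage. In the reactant H10 is attached to C10, with an H10-C10 distance of 1.11 Å at the reactant end of the path. The optimised saddle point has 1.50 Å for H10-C2 and 1.28 Å for H10-C10 at the transition state. The product then has an H10-C2 distance of 1.11 Å at the product end of the path.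

Distances alone leave the progress of each bond open, and for that a measure of bonding is needed. By bond order is meant the Wiberg bond order in the IAO basis, by charge the IAO charge, at B3LYP-D3(BJ)/def2-SVP. H10-C2 has covered 36% of the way to its product bond order at the transition state, and H10-C10 has covered 38% of the way to its product bond order. Which of the two has come further? At the transition state, H10-C10 and H10-C2 are about equally far along. And the ring bond and its neighbour? The same structure carries a C7-C1 bond order of 1.42 at the transition state and a C1-C3 bond order of 1.38.

Does H10 change its charge on the way? The calculation assigns a charge of 0.13 e on H10 at the reactant end of the path and a charge of 0.14 e on H10 at the transition state.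

Where between the two ends does the saddle point lie? The saddle point is early.

What does the passage cost, and where does it end? Energies are given in free energy (harmonic, 1 atm) at ωB97M-V/def2-TZVP//B3LYP-D3(BJ)/def2-SVP in the gas phase and a barrier is counted from the minimum at the reactant end of the path, unless something else is named. The calculation gives a 6.9 kcal/mol barrier at ωB97M-V/def2-TZVP//B3LYP-D3(BJ)/def2-SVP in the gas phase, in free energy (harmonic, 1 atm), above the minimum at the reactant end of the path. For the step as a whole, it arrives at a reaction energy of -24.2 kcal/mol at ωB97M-V/def2-TZVP//B3LYP-D3(BJ)/def2-SVP in the gas phase, in free energy (harmonic, 1 atm), between the minima at the two ends of the path.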